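`CS[C:3]([O:8][CH2:1][C:6](C)=[CH2:7])=[S:9]`

Begin with the ring of atoms in which the bonds change: there are six of them, and at the saddle point they are C1, C6, C7, S9, C3 and O8. Where do those labels sit in the molecules? You read that off the reaction as drawn: `CS[C:3]([O:8][CH2:1][C:6](C)=[CH2:7])=[S:9]>>CS[C:3](=[O:8])[S:9][CH2:7][C:6](C)=[CH2:1]`. As drawn, from left to right, this step is a concerted [3,3] rearrangement of an O-allylic thiono compound to the S-allylic thiolo compound.

Take the reactant, `[CH2:7]=[C:6](C)[CH2:1][O:8][C:3](=[S:9])SC`, and start at C3. What do you find around this carbon? It has three neighbours: O8 by a single bond, S9 by a double bond, and a second sulfur that carries a methyl group. O8 goes on to C1, a methylene carbon. C1 is joined to C6, and C6 has a double bond to C7, a methylene end. The three carbons C1, C6 and C7 are an allyl unit, held on O8 by its C1 end.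

Now look at the product, `[CH2:1]=[C:6](C)[CH2:7][S:9][C:3](=[O:8])SC`. The same three carbons are there, but this allyl unit is held on S9 by its C7 end, and C1 is the methylene end of the double bond. C3 has a double bond to O8 and a single bond to S9.

Which bonds change, then? One bond forms, S9-C7, and one breaks, O8-C1. Around C3, the bond C3-O8 rises to a double bond and S9-C3 drops to a single bond. In the allyl unit, C1-C6 rises to a double bond and C6-C7 drops to a single bond.

What else stands at the reacting atoms? C6 bears a methyl group, and it sits next to both C1 and C7. Those two end carbons each bear two hydrogens in the reactant and in the product. C3 bears the methylthio group, the second sulfur with its methyl group, on both sides of the arrow.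

What shape do the six atoms take? At the saddle point they lie roughly as in the boat form of cyclohexane, not as in its chair form.

So you have two bonds to follow along the path, S9-C7 and O8-C1. How far have they come at the saddle point, and where does this step stand among its like?

How far a bond has come means the share that it has made of its change in Wiberg bond order between the path's two ends; energies are electronic, at B3LYP-D3(BJ)/def2-SVP, in the gas phase, counted from the minimum at the reactant end of the path. This step's barrier is 26.4 kcal/mol and its reaction energy -10.7 kcal/mol. At the saddle point S9-C7 measures 2.60 Å (bond order 0.29) and O8-C1 measures 1.93 Å (bond order 0.40). The 205 steps of its class, computed alike, have a median of 42% for how far the two forming and breaking bonds have come at the saddle point, and eight of ten lie between 40% and 44%; here it is 42% on the mean: this step lies inside that span. Of these steps the half with a reaction energy of -11.7 kcal/mol or under has its saddle points at a median of 41%, the other half at 43%: 2 points apart, the more downhill half the less far along, but step by step the tie is weak (a correlation of +0.47 between reaction energy and progress; under +0.50): in this class the two halves do not part clearly; this step is of the less downhill half. Its class beside two others computed alike, in the order of their median reaction energies; each gives that median and the median of how far the bonds have come at the saddle points: a 1,3-dipolar cycloaddition of an azomethine imine to an alkyne, 58 steps: -58.4 kcal/mol, 24%; this step's class, 205 steps: -11.7 kcal/mol, 42%; a loss of carbon dioxide from a 4-alkylidene beta-lactone to an allene, 60 steps: -3.3 kcal/mol, 61%. Of every 100 steps of this step's class 0 have the bond in S9-C7's place further along at the saddle point, 77 the one in O8-C1's place, and in 23 the two are level or no call can be made; in this step O8-C1 is the further along. On a next step of this step's class allow for 2 points to either side of the class's median: eight of ten or more of its steps lie within that.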